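How does this diene add across the aldehyde, and how high are the barriers of the possible paths?

Start with what the drawings show. The diene is `C[Si](C)(C)O[C:9]([CH:8]=[CH2:4])=[CH2:1]`. Its four-carbon chain runs C1, C9, C8, C4, with C1-C9 and C8-C4 drawn as double bonds. The trimethylsilyloxy group sits on C9, right next to the end carbon C1, while the other end carbon, C4, carries only hydrogens. The aldehyde is `FC[CH:6]=[O:5]`. C6 is doubly bonded to O5 and carries the fluoromethyl group.

Each end of the diene must bond to one of the two aldehyde atoms, and there are two ways to pair them. In the meta orientation, `C[Si](C)(C)O[C:9]([CH:8]=[CH2:4])=[CH2:1].FC[CH:6]=[O:5]>>C[Si](C)(C)O[C:9]1=[CH:8][CH2:4][O:5][C@H:6](CF)[CH2:1]1`, C1-C6 forms and C4-O5 forms. In the para orientation, `C[Si](C)(C)O[C:9]([CH:8]=[CH2:4])=[CH2:1].FC[CH:6]=[O:5]>>C[Si](C)(C)O[C:9]1=[CH:8][CH2:4][C@@H:6](CF)[O:5][CH2:1]1`, C4-C6 forms and C1-O5 forms. Each product holds a six-membered ring. In the meta drawing, C1-C9, C8-C4 and C6-O5 each drop to a single bond, and C9-C8 rises to a double bond. Each orientation comes in an endo and an exo form, which gives four paths.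

From the structures one would expect the orientation to matter most. The forecaster reasoned that the silyloxy group on C9 would make C1 the most nucleophilic carbon of the diene. It reasoned that C6 would be the electrophilic end of the aldehyde and that O5 would be its nucleophilic end. The matched pairing should put C1 onto C6 and O5 onto C4, which would be the meta arrangement. The para arrangement would force C1 onto the oxygen and leave C4 to attack C6, so both para paths should lie above both meta paths. The forecaster reasoned that the endo orientation would give the fluoromethyl group contact with the diene framework. The forecaster expected that endo would lie below exo in both pairs, and that the gap within a pair would be the smaller one.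

The level is ωB97M-V/def2-TZVP//B3LYP-D3(BJ)/def2-SVP in the gas phase, the energies are given in electronic energy and a barrier is counted from the separated molecules, unless something else is named. The blind forecast that the barriers would rise in the order the endo meta path, the exo meta path, the endo para path and the exo para path holds as far as the calculation tells them apart: in rising order of the barrier in electronic energy above the separated molecules at ωB97M-V/def2-TZVP//B3LYP-D3(BJ)/def2-SVP in the gas phase: the endo meta path, 17.8 kcal/mol, and the exo meta path, 18.7 kcal/mol, about the same; the exo para path, 25.3 kcal/mol, and the endo para path, 25.4 kcal/mol, about the same.

Now let us walk each path up to its saddle point. The bond orders are of Wiberg's kind, in the IAO basis, at B3LYP-D3(BJ)/def2-SVP. Take the meta orientation: the optimised structures have 1.90 Å for C1-C6 and 2.27 Å for C4-O5 at the transition state of the endo meta path, and 1.87 Å for C1-C6 and 2.34 Å for C4-O5 at the transition state of the exo meta path. The two forming bonds have made 40% of their change in bond order on average at the transition state of the endo meta path, and the two forming bonds have made 40% of their change in bond order on average at the transition state of the exo meta path. Turning to the para orientation, the distances come to 1.98 Å for C4-C6 and 2.11 Å for C1-O5 at the transition state of the endo para path, and 2.01 Å for C4-C6 and 2.09 Å for C1-O5 at the transition state of the exo para path. The two forming bonds have made 42% of their change in bond order on average at the transition state of the endo para path, and the two forming bonds have made 41% of their change in bond order on average at the transition state of the exo para path.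

Back to the energies, and to the meta pair. The barrier in electronic energy above the separated molecules at ωB97M-V/def2-TZVP//B3LYP-D3(BJ)/def2-SVP in the gas phase of the endo meta path and that of the exo meta path lie 0.9 kcal/mol apart, which counts as about the same. The endo meta path and the exo meta path lie too close to name a winner. Across the two orientations, the barrier in electronic energy above the separated molecules at ωB97M-V/def2-TZVP//B3LYP-D3(BJ)/def2-SVP in the gas phase of the endo meta path lies 7.6 kcal/mol below that of the endo para path. For the other para form, the barrier in electronic energy above the separated molecules at ωB97M-V/def2-TZVP//B3LYP-D3(BJ)/def2-SVP in the gas phase of the endo meta path lies 7.5 kcal/mol below that of the exo para path.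

What sets the saddle points apart? How evenly do the two new bonds form in each? In rising order of the synchronicity at the transition state: the exo meta path, 0.56, and the endo meta path, 0.61, about the same; the endo para path, 0.81, and the exo para path, 0.83, about the same. Bond by bond, C1-C6 is further along than C4-O5 at the transition state of the endo meta path, and at the transition state of the exo meta path, C1-C6 is further along than C4-O5. At the transition state of the endo para path, C1-O5 is less advanced than C4-C6. And where along the path does each saddle point stand? Here the transition state of the endo meta path is central, and the transition state of the exo meta path is early. Likewise, the transition state of the endo para path is central, and the transition state of the exo para path is central.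

The end points have their own energies. The meta ring comes with a reaction energy of -28.4 kcal/mol in electronic energy between the separate, relaxed molecules of the two sides at ωB97M-V/def2-TZVP//B3LYP-D3(BJ)/def2-SVP in the gas phase on the endo meta path. The para ring comes with a reaction energy of -29.2 kcal/mol in electronic energy between the separate, relaxed molecules of the two sides at ωB97M-V/def2-TZVP//B3LYP-D3(BJ)/def2-SVP in the gas phase on the endo para path.

The calculation holds a second set of barriers too. It has a 9.7 kcal/mol barrier in electronic energy above the separated molecules at B3LYP-D3(BJ)/def2-SVP in the gas phase on the endo meta path. Beside that stands an 11.6 kcal/mol barrier in electronic energy above the separated molecules at B3LYP-D3(BJ)/def2-SVP in the gas phase on the exo meta path. For the para orientation it has a 17.7 kcal/mol barrier in electronic energy above the separated molecules at B3LYP-D3(BJ)/def2-SVP in the gas phase on the endo para path. Next to it comes a 17.8 kcal/mol barrier in electronic energy above the separated molecules at B3LYP-D3(BJ)/def2-SVP in the gas phase on the exo para path.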